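`[BH3-:1][NH3+:8].C[C:5](C)=[N:9]c1cccnc1`

Two methyl groups sit on C5 of the imine `C[C:5](C)=[N:9]c1cccnc1`, and N9, at the other end of its double bond, carries a pyridine ring through a ring carbon meta to the ring nitrogen. In the amine borane `[BH3-:1][NH3+:8]`, B1 and N8 are joined to each other; B1 bears three hydrogens and a formal negative charge, and N8 bears three hydrogens and a formal positive charge. The reaction as drawn is `[BH3-:1][NH3+:8].C[C:5](C)=[N:9]c1cccnc1>>[BH2:1][NH2:8].C[CH:5](C)[NH:9]c1cccnc1`. As drawn, from left to right, this step is a transfer of two hydrogens from an amine borane to an imine. The two hydrogens that react, H1 on B1 and H8 on N8, stand on neighbouring atoms, and the two atoms that receive them are bonded to each other. B1-H1 and H8-N8 break, while H1-C5 and H8-N9 form. C5-N9 drops to a single bond. In the new amine `C[CH:5](C)[NH:9]c1cccnc1`, C5 bears the former H1 along with its two methyl groups, and N9 bears the former H8 along with the ring; in `[BH2:1][NH2:8]`, B1 and N8 each bear two hydrogens and no formal charge. In this class two molecules meet at the saddle point; level, geometries and harmonic frequencies: B3LYP-D3(BJ)/def2-SVP, gas phase; both barriers count from the separated molecules. At absolute zero the vibrations still hold energy, the zero-point energy; its change up to the saddle point corrects the electronic barrier. For this step the calculation gives 5.6 kcal/mol in electronic energy and 4.5 kcal/mol with zero-point energy: its correction is -1.1 kcal/mol. 78 of this class's steps give a median correction of -1.3 kcal/mol; their middle four fifths span -1.9 kcal/mol to -0.8 kcal/mol; the step told here lies inside that range. With only the electronic barrier of a further step in hand: take off 1.3 kcal/mol, keep 0.6 kcal/mol as margin; at least four of five counted steps lay inside. Tried on this step: 5.6 kcal/mol with 1.3 kcal/mol taken off comes to 4.3 kcal/mol; the calculation gives 4.5 kcal/mol: 0.2 kcal/mol off, inside the margin.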